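Look at the bonds you have to make and break in `COC(OC)/[C:5](=[CH:8]/[CH-:9][N+:2]#[C:4]C)[CH3:10]>>COC(OC)[C:5](/[CH:8]=[CH:9]\[N:2]=[CH:4]\C)=[CH2:10]`: H10-C4 forms and H10-C10 breaks. The step drawn here, read from left to right, is a [1,6] shift of hydrogen from a methyl group, cis to the dipole on the far carbon of the vinyl group, to the nitrile carbon of a C-vinyl nitrile ylide, giving a 2-azatriene.

What are you looking at in the ylide? Follow the chain C10, C5, C8, C9, N2, C4, with a formal positive charge on N2 and a formal negative charge on C9. C4 is the nitrile carbon: it carries a methyl group and is joined to N2 by a triple bond. C9 bears one hydrogen and is bonded to N2 and C8. C8 bears one hydrogen and is joined to C5 by a double bond. Where does the travelling hydrogen start? On C10, the methyl carbon attached to C5, and C5 also carries a dimethoxymethyl group. And what is new in the product, `[CH2:10]=[C:5](/[CH:8]=[CH:9]\[N:2]=[CH:4]\C)C(OC)OC`? C10-C5 rises to a double bond, which makes C10 a methylene end. C8-C9 rises to a double bond, and C5-C8 drops to a single bond. C4 now bears the former H10 beside its methyl group and has a double bond to N2, and the formal charges are gone.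

Counted from the reactant at its lowest located minimum: electronic energies, gas phase, geometries from B3LYP-D3(BJ)/def2-SVP throughout. This step's barrier reads 12.5 kcal/mol at B3LYP-D3(BJ)/def2-SVP and 14.4 kcal/mol at B3LYP-D3(BJ)/def2-TZVP, a move by +1.9 kcal/mol. Computed alike, 166 steps of its class show a median move of +1.4 kcal/mol; between +1.1 kcal/mol and +1.7 kcal/mol fall eight of ten moves: this step lies over the upper end of that span. Take what B3LYP-D3(BJ)/def2-SVP gives for the barrier of a next step computed alike, add the class's median, and the result estimates the B3LYP-D3(BJ)/def2-TZVP barrier within an allowance of 0.3 kcal/mol: in the class itself that held for eight of ten or more of the steps. With nothing added this step's barriers at B3LYP-D3(BJ)/def2-SVP and at B3LYP-D3(BJ)/def2-TZVP lie 1.9 kcal/mol apart; the class's median added gives a sum of 13.9 kcal/mol, 0.5 kcal/mol away: outside the allowance. This step belongs to the 166 steps counted.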